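In `[CH:1]#[N+:5][CH2-:6].C[C:3](C)=[CH:9]OC(F)(F)F>>C[C:3]1(C)[CH:1]=[N:5][CH2:6][C@H:9]1OC(F)(F)F`, C3 carries two methyl groups, and C9 carries one hydrogen and the trifluoromethoxy group. On the other partner, C1 carries one hydrogen and a triple bond to N5, while the methylene end C6 bears the formal negative charge. The bonds C1-C3 and C6-C9 form, and C3-C9 drops to a single bond. The product is a five-membered ring holding a carbon-nitrogen double bond.

As drawn, from left to right, this step is a 1,3-dipolar cycloaddition of a nitrile ylide to an alkene.

The forecaster pictured the ylide as a strongly nucleophilic partner that would give electrons to the alkene. The forecaster judged the alkene to be close to neutral, since the trifluoromethyl group should damp the push from the oxygen and the methyl groups. The forecaster expected a cost for building the quaternary centre at C3, and that cost should put the barrier somewhat above that of an unsubstituted alkene. The trifluoromethoxy group near C9 was thought to add a small further cost. For the overall energy, the forecaster reasoned that the step would trade a weak carbon-carbon pi bond and the high-energy dipole for two carbon-carbon sigma bonds and a carbon-nitrogen double bond. The forecaster expected the two methyl groups at C3 to give back only a small part of that gain.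

How high is the climb? Here the level is ωB97M-V/def2-TZVP//B3LYP-D3(BJ)/def2-SVP in the gas phase, energies are told in electronic energy and a barrier is measured from the separated molecules, save where something else is named. The calculation gives a 10.4 kcal/mol barrier in electronic energy above the separated molecules at ωB97M-V/def2-TZVP//B3LYP-D3(BJ)/def2-SVP in the gas phase. The blind forecast of 11.0 kcal/mol for the barrier in electronic energy above the separated molecules at ωB97M-V/def2-TZVP//B3LYP-D3(BJ)/def2-SVP in the gas phase lies 0.6 kcal/mol over the calculated value and counts as a hit.

That figure is only the start of what a chemist might quote. Zero-point energy is the vibrational energy that a molecule keeps even at absolute zero. With that term included, the saddle point stands at an 11.7 kcal/mol barrier in electronic energy with zero-point energy above the separated molecules at ωB97M-V/def2-TZVP//B3LYP-D3(BJ)/def2-SVP in the gas phase. Next comes an 11.0 kcal/mol barrier in enthalpy above the separated molecules at ωB97M-V/def2-TZVP//B3LYP-D3(BJ)/def2-SVP in the gas phase. Going from electronic energy to enthalpy at B3LYP-D3(BJ)/def2-SVP in the gas phase moves the barrier, counted from the separated molecules, by 0.6 kcal/mol: the two values count as about the same. Free energy brings a 24.1 kcal/mol barrier in free energy (harmonic, 1 atm) above the separated molecules at ωB97M-V/def2-TZVP//B3LYP-D3(BJ)/def2-SVP in the gas phase. Treating the low modes separately gives a 24.3 kcal/mol barrier in free energy (low modes after Grimme, 1 atm) above the separated molecules at ωB97M-V/def2-TZVP//B3LYP-D3(BJ)/def2-SVP in the gas phase. A switch of standard state gives a 22.2 kcal/mol barrier in free energy (harmonic, 1 M) above the separated molecules at ωB97M-V/def2-TZVP//B3LYP-D3(BJ)/def2-SVP in the gas phase, and with both choices made the step has a 22.4 kcal/mol barrier in free energy (low modes after Grimme, 1 M) above the separated molecules at ωB97M-V/def2-TZVP//B3LYP-D3(BJ)/def2-SVP in the gas phase. Going from electronic energy to free energy (harmonic, 1 M) at B3LYP-D3(BJ)/def2-SVP in the gas phase raises the barrier, counted from the separated molecules, by 11.8 kcal/mol.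

The choice of method is the next question. Level after level on the same structures (the saddle point and the minima on both sides, from B3LYP-D3(BJ)/def2-SVP), the barrier in electronic energy above the separated molecules in the gas phase reads 7.9 kcal/mol at B3LYP-D3(BJ)/def2-SVP, 8.9 kcal/mol at PBE0-D3(BJ)/def2-TZVP, 10.2 kcal/mol at ωB97X-D/def2-SVP and 10.4 kcal/mol at ωB97M-V/def2-TZVP. With B3LYP-D3(BJ)/def2-SVP as the reference, ωB97X-D/def2-SVP//B3LYP-D3(BJ)/def2-SVP gives a barrier, counted from the separated molecules, that is 2.3 kcal/mol higher, in electronic energy in the gas phase.

Where does the step lead? The path has a reaction energy of -62.6 kcal/mol in electronic energy between the minima at the two ends of the path at B3LYP-D3(BJ)/def2-SVP in the gas phase. The step shows a reaction energy of -71.0 kcal/mol in electronic energy between the minima at the two ends of the path at ωB97M-V/def2-TZVP//B3LYP-D3(BJ)/def2-SVP in the gas phase. The balance comes to a reaction energy of -75.1 kcal/mol in electronic energy between the separate, relaxed molecules of the two sides at ωB97M-V/def2-TZVP//B3LYP-D3(BJ)/def2-SVP in the gas phase. The blind forecast of -55.0 kcal/mol for the reaction energy in electronic energy between the separate, relaxed molecules of the two sides at ωB97M-V/def2-TZVP//B3LYP-D3(BJ)/def2-SVP in the gas phase lies 20.1 kcal/mol over the calculated value.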